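Student: If I hang a methyl group on the carbon that is handed from nitrogen to oxygen, what happens to the barrier and to the transition state?

Tutor: Let us read the drawn structures. The amide `CC(N)=O` is the same in both reactions. Its partner is `CN(N)N` in the hydrogen member and `CCN(N)N` in the methyl member. Written out with labels, the hydrogen member is `C[C:7](N)=[O:3].N[N:6](N)[CH3:4]>>C[C:7](N)([O:3][CH3:4])[N:6](N)N`. The nitrogen N6 carries two amino groups and the carbon C4. The carbonyl carbon C7 carries a methyl group, an amino group and the oxygen O3. Between reactants and product, N6-C7 forms, C4-O3 forms and C4-N6 breaks, while C7-O3 drops to a single bond. The four reacting atoms form a ring of four at the transition state. The varied group sits directly on C4, an atom that takes on one bond and gives up another.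

What does that change do to the barrier? How long are the two bonds at C4 at each saddle point? For the energies, the level is B3LYP-D3/TZVP in the gas phase and the energies are given in electronic energy, unless something else is named; a barrier is counted from the separate reactants, each as the data set optimised it on its own. The energies are the RGD1 data set's own, at B3LYP-D3/TZVP; the set assigned each saddle point to its reaction with a trained classifier and reports no path followed from any of them at a DFT level; bond orders and charges are ours, at B3LYP-D3(BJ)/def2-SVP on the data set's geometries. The computed answer on the barrier: from the hydrogen member to the methyl member the barrier in electronic energy at B3LYP-D3/TZVP in the gas phase (above the separate reactants, each as the data set optimised it on its own) goes down by 1.9 kcal/mol, from 74.4 kcal/mol to 72.5 kcal/mol.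

Now the transition states. The group stands on C4. The bond to ask about next is the breaking one: C4-N6 at the transition state of the methyl member, 2.19 Å, is longer than that bond at the transition state of the hydrogen member, 2.12 Å. Then the new bond at the same carbon: C4-O3 at the transition state of the hydrogen member, 2.10 Å, is shorter than that bond at the transition state of the methyl member, 2.15 Å. For how far each bond has changed, bond orders are Wiberg bond orders in the IAO basis, at B3LYP-D3(BJ)/def2-SVP on the data set's geometries. In the hydrogen member, N6-C7 is further along than C4-O3 at the transition state of the hydrogen member. In the methyl member, N6-C7 is further along than C4-O3 at the transition state of the methyl member, and at the transition state of the methyl member, C4-N6 is further along than C4-O3. Side by side, the two members are about the same in the N6-C7 distance, the share of its change in bond order that N6-C7 has made, the share of its change in bond order that C4-O3 has made and the share of its change in bond order that C4-N6 has made, all at the transition state. On the position of the saddle point, the transition state is central in both members. On the product side, the reaction energy in electronic energy at B3LYP-D3/TZVP in the gas phase (between the molecules of the two sides, each as the data set optimised it on its own) for the hydrogen member, 14.7 kcal/mol, is higher than that for the methyl member, 13.0 kcal/mol.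

Which C4-N6 distance goes with which barrier in this pair? In this pair the lower barrier in electronic energy at B3LYP-D3/TZVP in the gas phase goes with the longer C4-N6 distance at the transition state.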